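The forecaster thought at once of a five-membered ring closing across itself. In `C[c:7]1[cH:1][c:9](N)[nH][c:3]1C` the carbons C9 and C3 stand on either side of the ring nitrogen, C9 bearing the amino group and C3 a methyl group. In `C[C:7]1=[CH:1][C@@:9]2(N)N[C@@:3]12C` the two are bonded, so the nitrogen sits at the apex of a three-membered ring that shares the C9-C3 edge with a four-membered ring.

What has to happen to the bonds? C9-C3 forms, and the drawn product keeps one double bond in the four-membered ring, between C7 and C1. No bond of the drawn skeleton is cut. The labelled reaction is `C[c:7]1[cH:1][c:9](N)[nH][c:3]1C>>C[C:7]1=[CH:1][C@@:9]2(N)N[C@@:3]12C`.

Where on the path would the transition state lie? The forecaster reasoned that the flat conjugated ring would give up its delocalization and that two small fused rings would have to be paid for. It reasoned that the product should therefore lie high above the reactant. From that the forecaster concluded that the transition state would sit close to the product, with the new bond expected to be largely made.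

How long would the new bond be there? The forecaster argued that the ring should already hold C9 and C3 close to each other in the reactant. It reasoned that a late closure inside a compressing ring should show a shorter distance than an open-chain diene closure would.

How high would the barrier be? The forecaster held that the amino group might add some stabilization to the reactant, and that it might also help spread the character expected to build up at C9. The methyl groups were thought to be close to spectators. The forecaster expected a barrier beyond thermal reach.

Now the calculation, beginning with the geometry. It finds that the path runs in one stage, and the saddle point carries a single imaginary frequency of 390i cm-1. The calculation gives C9-C3 measuring 1.88 Å at the transition state, against C9-C3 measuring 1.49 Å at the product end of the path.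

How far has the bonding changed at that point? For what comes next, the bond orders are of Wiberg's kind, in the IAO basis and the charges are IAO charges, at B3LYP-D3(BJ)/def2-SVP. The calculation gives a C9-C3 bond order of 0.41 at the transition state, and C9-C3 has covered 38% of the way to its product bond order. Around the four-membered ring it gives a C9-C1 bond order of 0.97, a C7-C1 bond order of 1.62 and a C3-C7 bond order of 1.15.

What happens to the charge on the two carbons that join? The calculation puts 0.15 e on C9 at the reactant end of the path and 0.04 e on C3. At the saddle point it puts 0.33 e on C9 at the transition state and -0.09 e on C3.

What does the closure cost? On the convention, energies are given in electronic energy at ωB97M-V/def2-TZVP//B3LYP-D3(BJ)/def2-SVP in the gas phase, unless something else is named, and a barrier is counted from the minimum at the reactant end of the path. According to the calculation, the same saddle point gives a barrier in electronic energy above the minimum at the reactant end of the path in the gas phase of 93.5 kcal/mol at B3LYP-D3(BJ)/def2-SVP, 92.1 kcal/mol at M06-2X/def2-TZVP and 91.4 kcal/mol at ωB97M-V/def2-TZVP. For the step as a whole the calculation gives a reaction energy of 70.9 kcal/mol in electronic energy between the minima at the two ends of the path at ωB97M-V/def2-TZVP//B3LYP-D3(BJ)/def2-SVP in the gas phase.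

The guesses can now be taken one at a time. On the length of the new bond: the blind forecast of 2.00 Å for C9-C3 at the transition state came out 0.12 Å too long, which counts as a hit. On the place of the saddle point along the path: the blind forecast that the transition state would be late does not hold: the transition state is early. On the height of the climb: the blind forecast of 65.0 kcal/mol for the barrier in electronic energy above the minimum at the reactant end of the path at ωB97M-V/def2-TZVP//B3LYP-D3(BJ)/def2-SVP in the gas phase came out 26.4 kcal/mol too low.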